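The forecaster reasoned from `N1(CCCCN(C[C:5]#[CH:7])Cc2ccccc2)C(=O)c2c(cccc2)C1=O.c1(F)ccc(C[N:2]=[N+:8]=[N-:6])cc1>>C(CCCN1C(c2c(C1=O)cccc2)=O)N(Cc1ccccc1)C[c:5]1[n:2](Cc2ccc(F)cc2)[n:8][n:6][cH:7]1` that neither partner was strongly activated. The reaction is a cycloaddition of an azide to a terminal alkyne that gives the 1,5-triazole. The forecaster was given the drawings, the bonds that change, the method and the questions, and no number. As drawn, C5 is the internal alkyne carbon and bears the methylene group that joins it to the amine nitrogen, while C7 is the terminal alkyne carbon. N2 bears the fluorobenzyl group, N8 is the central azide nitrogen, and N6 is the terminal one. Two bonds form, C7-N6 and C5-N2.

The forecaster judged the pull of the propargylic amine on the alkyne to be weak. It thought the para-fluoro group too remote to matter for the azide. The forecaster concluded that the cost would lie mainly in bending both partners. The azide would have to lose its linearity, and the alkyne would have to bend at both carbons. Only modest orbital interaction should come in return. The forecaster expected contact between the azide and the aromatic rings of the flexible substrate to add a little to the barrier. Part of that contact should be lost at the saddle point, and part should be retained.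

For the geometry, the forecaster reasoned that repulsion would hold N2 back from the substituted carbon C5. It pictured the bare terminal nitrogen N6 coming closer to the open terminal carbon C7. C7-N6 should therefore be the shorter forming bond at the saddle point, and C5-N2 should be the longer.

The source of energies and geometries is a neural network potential, OrbMol v2. The potential was built to copy ωB97M-V with def2-TZVPD. A small network taught on related steps at the potential's target DFT level corrected geometries and energies alike. Barriers are counted from the complex of both partners, as gas-phase electronic energy. The computation returns a barrier that comes to 22.7 kcal/mol. The blind guess of 25.0 kcal/mol for the barrier lay 2.3 kcal/mol too high. For the overall reaction there is a -73.1 kcal/mol reaction energy, from start to end of the path. The product has C7-N6 of length 1.36 Å at the product end of the path and C5-N2 measuring 1.35 Å at the product end. A single conformer and arrangement of the partners was followed, and a lower one may exist.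

GFN2-xTB supplied charges and Wiberg bond orders. The saddle point carries a bond order of 0.28 for C7-N6 at the saddle and a bond order of 0.23 for C5-N2. Within the partners, the alkyne and azide bonds show a bond order of 2.58 for C7-C5, a bond order of 1.48 for N2-N8 and a bond order of 2.05 for N8-N6.

Now the distances in that same structure. The computed saddle point has C7-N6 at 2.13 Å. The guess of 2.05 Å for C7-N6 came out 0.08 Å too short. Across the forming ring stands C5-N2 measuring 2.16 Å at the transition state. The forecast of 2.25 Å for C5-N2 was 0.09 Å too long.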